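To get from left to right in `COC(=O)c1ccc([CH2:1][C:8][O:5]C)cc1>>COC(=O)c1ccc(/[CH:1]=[CH:8]/[O:5]C)cc1`, H1-C8 has to be made and H1-C1 has to be broken. The step drawn here, read from left to right, is a 1,2-shift of hydrogen in a singlet carbene. The reactant, `C[O:5][C:8][CH2:1]c1ccc(C(=O)OC)cc1`, is a benzene ring with two groups set opposite each other across it. One is a methyl ester, attached to the ring through its carbonyl carbon. The other is a two-carbon side chain. The six-membered ring and the ester group are drawn the same on both sides of the arrow. C1 is the side-chain carbon joined to the ring. It is a methylene carbon: it bears the ring, C8, H1 and a second hydrogen. C8 is the carbene carbon. It has two bonds, one to C1 and one to O5, and it bears no hydrogen. O5 links C8 to a methyl group, and this methoxy group is the one substituent on C8 besides C1. C1 stands between the ring and C8, and the ring has no direct bond to C8. Neither molecule carries a formal charge. Both sides of the arrow hold the same atoms, and the two molecules are isomers. The product, `C[O:5]/[CH:8]=[CH:1]/c1ccc(C(=O)OC)cc1`, is an enol ether. In it, C1-C8 rises to a double bond. C8 now bears the former H1 and its methoxy group, and C1 bears the ring and one hydrogen. As drawn, the ring and the methoxy group stand on opposite sides of this double bond. Gas phase, electronic energies, barriers from the reactant at its lowest located minimum; the geometries come from B3LYP-D3(BJ)/def2-SVP. 18.4 kcal/mol at B3LYP-D3(BJ)/def2-SVP, 20.3 kcal/mol at ωB97M-V/def2-TZVP: this step's barrier moves by +1.9 kcal/mol between the two. That move has a median of +0.8 kcal/mol in its class (117 steps computed alike) and runs from -0.7 kcal/mol to +2.2 kcal/mol in eight of ten: this step lies inside that span. The barrier at B3LYP-D3(BJ)/def2-SVP with the class's median added came within 1.5 kcal/mol of the barrier at ωB97M-V/def2-TZVP in eight of ten or more of these steps: allow for as much on a next step of the class. This step's own sum, 19.2 kcal/mol, misses its barrier at ωB97M-V/def2-TZVP by 1.1 kcal/mol: within the allowance; taken as it is, the barrier at B3LYP-D3(BJ)/def2-SVP misses that at ωB97M-V/def2-TZVP by 1.9 kcal/mol; this step is one of the 117 steps counted.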